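I start with the drawing and nothing else. Here is the 4-bromophenyl member as a reaction: `C[N:6]1[C:2](=O)[CH2:8][C@@:7]1(C)c1ccc(Br)cc1>>C[N:6]=[C:2]=O.C[C:7](c1ccc(Br)cc1)=[CH2:8]`. I look at the left side alone, `C[N:6]1[C:2](=O)[CH2:8][C@@:7]1(C)c1ccc(Br)cc1`. The ring in this molecule has four atoms. N6 carries a methyl group and is bonded to the carbonyl carbon C2. C2 carries the oxygen and is bonded to C8. C8 is a plain methylene group, with two hydrogens and no other substituent. C7 is bonded to C8 and to N6, and it carries a methyl group and the aryl group.

Now the right side. Two molecules stand there, `C[N:6]=[C:2]=O` and `[CH2:8]=[C:7](C)c1ccc(Br)cc1`. I commit to what the drawing demands. Two bonds break: C8-C2 and C7-N6. They sit on opposite sides of the ring. No new bond forms between separate atoms. C8-C7 rises to a double bond. N6-C2 rises to a double bond. C8 and C7 leave as one molecule, and N6 and C2 leave as the other. N6 ends with two neighbours, C2 and its methyl carbon. C7 ends with three neighbours: C8, its methyl carbon and the aryl group. C2 keeps its oxygen.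

All four members share this bond change. What varies is the group on C7. I write down the other three reactants: the 3-methoxyphenyl member `COc1cccc([C@@:7]2(C)[CH2:8][C:2](=O)[N:6]2C)c1`, the 3-cyanophenyl member `C[N:6]1[C:2](=O)[CH2:8][C@@:7]1(C)c1cccc(C#N)c1` and the 3-(trifluoromethyl)phenyl member `C[N:6]1[C:2](=O)[CH2:8][C@:7]1(C)c1cccc(C(F)(F)F)c1`. N6, C2 and C8 carry the same groups in all four. C7 is the one reacting atom joined to the phenyl ring, and every change of substituent lies on that phenyl ring. In the 4-bromophenyl member the bromine stands directly across the phenyl ring from the attachment point to C7. The methoxy, cyano and trifluoromethyl groups each stand with one ring carbon between them and that attachment point. So I sort by place: the 4-bromophenyl member alone, and the other three as a set. Inside that set the atoms differ: oxygen and a methyl carbon, carbon and nitrogen, carbon and three fluorines.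

Three things are open for me now. How high is the climb to the transition state? What energy lies between the ring and the two separate molecules? How far has each breaking bond come at the transition state?

I take the climb now, and I fix my convention for it. From here on, unless the sentence names something else, read every energy as electronic energy at ωB97M-V/def2-TZVP on geometries from B3LYP-D3(BJ)/def2-SVP in the gas phase and every barrier as measured from the reactant at its lowest located minimum. I begin with the lone member and one of the set.

The barrier in electronic energy above the reactant at its lowest located minimum at ωB97M-V/def2-TZVP//B3LYP-D3(BJ)/def2-SVP in the gas phase for the 4-bromophenyl member, 51.1 kcal/mol, and that for the 3-methoxyphenyl member, 51.9 kcal/mol, are about the same. The remaining two members form the next pair. The barrier in electronic energy above the reactant at its lowest located minimum at ωB97M-V/def2-TZVP//B3LYP-D3(BJ)/def2-SVP in the gas phase for the 3-cyanophenyl member, 52.3 kcal/mol, and that for the 3-(trifluoromethyl)phenyl member, 51.9 kcal/mol, are about the same. Across all four, the calculation finds a range of 1.2 kcal/mol between the lowest and the highest value of the barrier in electronic energy above the reactant at its lowest located minimum at ωB97M-V/def2-TZVP//B3LYP-D3(BJ)/def2-SVP in the gas phase in the series. I note that down and move on.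

Now the reaction energies, one member at a time. For the brominated ring the calculation lands on a reaction energy of 19.0 kcal/mol in electronic energy between the separate, relaxed molecules of the two sides at ωB97M-V/def2-TZVP//B3LYP-D3(BJ)/def2-SVP in the gas phase for the 4-bromophenyl member. Beside it I set a reaction energy of 19.9 kcal/mol in electronic energy between the separate, relaxed molecules of the two sides at ωB97M-V/def2-TZVP//B3LYP-D3(BJ)/def2-SVP in the gas phase for the 3-methoxyphenyl member. The cyano case comes to a reaction energy of 18.8 kcal/mol in electronic energy between the separate, relaxed molecules of the two sides at ωB97M-V/def2-TZVP//B3LYP-D3(BJ)/def2-SVP in the gas phase for the 3-cyanophenyl member. Then I read a reaction energy of 19.0 kcal/mol in electronic energy between the separate, relaxed molecules of the two sides at ωB97M-V/def2-TZVP//B3LYP-D3(BJ)/def2-SVP in the gas phase for the 3-(trifluoromethyl)phenyl member. I leave these standing beside the barriers.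

That leaves the saddle point itself. I fix one meaning before I speak of bonds: bond orders are Wiberg bond orders in the IAO basis, at B3LYP-D3(BJ)/def2-SVP. Where on the path does the saddle point stand? The transition state is central in all four members.

Which of the two breaking bonds has come further in the 4-bromophenyl member? C7-N6 is further along than C8-C2 at the transition state of the 4-bromophenyl member. Its optimised structure has C8-C2 at 1.65 Å and C7-N6 at 2.58 Å at the transition state of the 4-bromophenyl member. C8-C2 has covered 22% of the way to its product bond order, and C7-N6 has covered 85% of the way to its product bond order.

I put the same question to the 3-methoxyphenyl member. At the transition state of the 3-methoxyphenyl member, C8-C2 is less advanced than C7-N6. The geometry there shows C8-C2 at 1.66 Å and C7-N6 at 2.57 Å at the transition state of the 3-methoxyphenyl member. C8-C2 has covered 23% of the way to its product bond order, and C7-N6 has covered 85% of the way to its product bond order.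

On to the 3-cyanophenyl member, with the same two bonds in view. At the transition state of the 3-cyanophenyl member, C8-C2 is less advanced than C7-N6. I read C8-C2 at 1.66 Å and C7-N6 at 2.56 Å at the transition state of the 3-cyanophenyl member. C8-C2 has covered 23% of the way to its product bond order, and C7-N6 has covered 84% of the way to its product bond order.

One member remains, the 3-(trifluoromethyl)phenyl member. At the transition state of the 3-(trifluoromethyl)phenyl member, C7-N6 is further along than C8-C2. Its saddle point has C8-C2 at 1.65 Å and C7-N6 at 2.56 Å at the transition state of the 3-(trifluoromethyl)phenyl member. C8-C2 has covered 23% of the way to its product bond order, and C7-N6 has covered 84% of the way to its product bond order.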